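The forecaster had before it only the two drawn molecules, the list of bonds that change, and the question asked; no energy, no length and no bond order of the calculation was available to it. The whole step is `N=[C:5]=[N+:9]=[CH-:2].C=[CH2:4]>>[H]/N=[C:5](\[N:9]=[CH2:2])[CH:4]=C`. To fix the names, partner A is `[CH-:2]=[N+:9]=[C:5]=N`, which bears C2, C5 and N9, and partner B is `C=[CH2:4]`, which bears C4 and H4. As drawn, C2 carries the formal negative charge and N9 the formal positive one, with C5 standing between N9 and the imino nitrogen. C5-C4 forms, C2-H4 forms, and C4-H4 breaks, all in the same step, so that a hydrogen leaves the alkene carbon which becomes attached to C5.

The forecaster reasoned that C5 would be the electrophilic site and that C2 would be the natural place for a proton-like hydrogen to land. It thought that the cyclic array of the reacting atoms would be tighter than in the usual ene geometry. The forecaster argued that the alkene has no substituent to polarise either end, and it reasoned that a vinylic bond to hydrogen should be strong and unactivated. The hydrogen shift was therefore expected to be the costly part of the motion, and the barrier was guessed accordingly. For the geometry, the forecaster pictured the new carbon-carbon bond as advanced, since it thought the electrophilic carbon would be very reactive. The hydrogen was expected to sit roughly midway, somewhat closer to its origin. Weighing these two against each other, the forecaster concluded that the transition state would be central.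

Geometry comes first in the calculated account. In the optimised saddle point the migrating hydrogen has C2-H4 measuring 1.96 Å at the transition state, against C2-H4 measuring 1.11 Å at the product end of the path. On this distance, the blind forecast of 1.45 Å for C2-H4 at the transition state was 0.51 Å too short. The bond that the hydrogen is to leave shows C4-H4 measuring 1.13 Å, to be set beside C4-H4 measuring 1.09 Å at the reactant end of the path. The blind forecast of 1.30 Å for C4-H4 at the transition state was 0.17 Å too long. The carbon-carbon contact is found with C5-C4 measuring 2.03 Å, and the path ends with C5-C4 measuring 1.48 Å at the product end of the path. The saddle point is characterised by a single imaginary frequency of 384i cm-1. Regarding the character of that mode, of the stretching of the three forming and breaking bonds in the imaginary mode, C5-C4 makes up 76%, and of the stretching of the three forming and breaking bonds in the imaginary mode, C4-H4 makes up 2%.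

The energetic side needs its convention stated once: the level is ωB97M-V/def2-TZVP//B3LYP-D3(BJ)/def2-SVP in the gas phase and the energies are given in electronic energy, unless something else is named; a barrier is counted from the separated molecules. A decomposition is available at the level of the geometry, where the 17.0 kcal/mol of electronic energy to distort partner A, the 4.5 kcal/mol of electronic energy to distort partner B and the electronic interaction energy of -13.0 kcal/mol between them add up to the barrier of 8.5 kcal/mol in electronic energy above the separated molecules at B3LYP-D3(BJ)/def2-SVP in the gas phase. Between the two partners, the electronic distortion energy of partner B at B3LYP-D3(BJ)/def2-SVP in the gas phase, 4.5 kcal/mol, is smaller than that of partner A, 17.0 kcal/mol. The frontier orbitals give a direction for the interaction, in that the gap from the HOMO of partner B to the LUMO of partner A at B3LYP-D3(BJ)/def2-SVP, 5.0 eV, is smaller than the gap from the HOMO of partner A to the LUMO of partner B at B3LYP-D3(BJ)/def2-SVP, 5.9 eV. With the refined energies the calculation arrives at a barrier in electronic energy above the separated molecules at ωB97M-V/def2-TZVP//B3LYP-D3(BJ)/def2-SVP in the gas phase that comes to 13.5 kcal/mol. As to the height of the barrier, the blind forecast of 30.0 kcal/mol for the barrier in electronic energy above the separated molecules at ωB97M-V/def2-TZVP//B3LYP-D3(BJ)/def2-SVP in the gas phase was 16.5 kcal/mol too high.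

What remains is how far each bond has come at the saddle point, and for this a definition is required: the bond orders are of Wiberg's kind, in the IAO basis and the charges are IAO charges, at B3LYP-D3(BJ)/def2-SVP. The calculation finds that C5-C4 stands at 35% of its change in bond order at the transition state, whereas C2-H4 stands at 13% of its change in bond order and C4-H4 stands at 13% of its change in bond order. For the sequence along the path, along the path C2-H4 lags behind C5-C4, and along the path C4-H4 and C2-H4 change together. The cumulated bond next to the reacting carbon shows a C5-N9 bond order of 1.36 at the transition state. The transfer of charge between the molecules can be stated as well: partner A has taken up 0.05 e of charge at the transition state. Averaged over the changing bonds, the three forming and breaking bonds have made 20% of their change in bond order on average at the transition state. On the position of the saddle point along the path, the blind forecast that the transition state would be central does not hold: the saddle point is early.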